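`COC(=O)OC[C@@:8]1([Cl:9])[N:1]=[N:7]1>>COC(=O)OC[C:8][Cl:9].[N:1]#[N:7]`

`CC[C@@:8]1([Cl:9])[N:1]=[N:7]1>>CC[C:8][Cl:9].[N:1]#[N:7]`

Read from left to right, both reactions drawn here are of one class: each is a loss of dinitrogen from a diazirine to a carbene.

The single change between the two structures is the group on the methylene carbon of the side chain: the methoxycarbonyloxy member has a methoxycarbonyloxy group there, joined through a single-bonded oxygen, and the methyl member has a methyl group. Each reactant is a diazirine, a three-membered ring of one carbon and two nitrogens. In both, the ring atoms are C8, N1 and N7, with a double bond between N1 and N7. C8 also carries the chlorine Cl9 and the side chain, whose methylene carbon is bonded directly to C8. The changed group is attached to that methylene carbon; it stands one atom away from C8, outside the ring, on no atom that loses a bond. In both reactions the bonds C8-N1 and C8-N7 break, and no bond is drawn as forming between separate atoms. N1 and N7 depart as dinitrogen, where N1-N7 is drawn as a triple bond. C8 remains with two bonds, one to Cl9 and one to the methylene carbon, as the carbene centre of the second product. Each carbene keeps its member's group on the methylene carbon.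

Two barriers that lie 1.0 kcal/mol or less apart count as too close to call; every barrier below is computed at B3LYP-D3(BJ)/def2-SVP in the gas phase; both kinds of energy are computed on one set of geometries, optimised at B3LYP-D3(BJ)/def2-SVP, with the harmonic frequencies from there; the two barriers have the same kind of zero: the reactant at its lowest located minimum; the zero-point-corrected energy is the electronic energy plus the zero-point energy of the harmonic vibrations. In electronic energy the barrier is 32.0 kcal/mol for the methoxycarbonyloxy member and 34.2 kcal/mol for the methyl member; between the two lies a gap of 2.2 kcal/mol, the methoxycarbonyloxy member being the lower. For the methoxycarbonyloxy member the barrier in the zero-point-corrected energy is 29.6 kcal/mol, for the methyl member it is 31.9 kcal/mol, a gap of 2.3 kcal/mol with the methoxycarbonyloxy member as the lower. The barriers move by -2.4 kcal/mol for the methoxycarbonyloxy member and by -2.3 kcal/mol for the methyl member between electronic energy and the zero-point-corrected energy; taken as the methyl member's barrier less the methoxycarbonyloxy member's, the gap is +2.2 kcal/mol in electronic energy and +2.3 kcal/mol in the zero-point-corrected energy, a move of 0.1 kcal/mol. With 102 pairs of 78 reactions of this class counted, a single barrier moves by a median of 2.3 kcal/mol, the gap of a pair by a median of 0.1 kcal/mol, signs left aside; eight of ten gaps stay within 0.2 kcal/mol; 60 of the pairs have a gap that is called in electronic energy: in the zero-point-corrected energy the order is kept in 58 of these, turned round in none and too close to call in 2; the count takes in this pair too. Where a further pair of the class comes in, carry the gap over from electronic energy to the zero-point-corrected energy unchanged and allow 0.2 kcal/mol, which covers eight cases of ten; the barriers themselves move at least twice as far: 2.3 kcal/mol in the median against 0.1 kcal/mol; how true the harmonic treatment is lies outside these numbers. For this pair the gap's move is 0.1 kcal/mol: within the 0.2 kcal/mol that covers eight cases of ten; the order of the two holds, with the methoxycarbonyloxy member the lower in electronic energy as in the zero-point-corrected energy.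

How often such an estimate holds was counted on some computed cases of the class; for further cases it may hold less often.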